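`CCC(=O)[C:8](/[CH:6]=[CH:4]\[CH:7]=[CH2:9])=[CH2:2]>>CCC(=O)[C:8]1=[CH:6][CH:4]=[CH:7][CH2:9][CH2:2]1`

`OC[C:8](/[CH:6]=[CH:4]\[CH:7]=[CH2:9])=[CH2:2]>>OC[C:8]1=[CH:6][CH:4]=[CH:7][CH2:9][CH2:2]1`

Read from left to right, both reactions drawn here are of one class: each is a 6 pi electrocyclic ring closure.

The two structures differ at one position: C8 carries a propanoyl group in the propanoyl member and a hydroxymethyl group in the hydroxymethyl member. The rest of each reactant is the same open carbon chain, a conjugated triene with double bonds at C8-C2, C4-C6 and C9-C7. The central double bond, C4-C6, is drawn with C8 and C7 cis to each other. C2 and C9, the two methylene ends of the chain, are the atoms that join: C9-C2 forms and closes the ring, and no bond breaks in either reaction. In the same step C9-C7, C4-C6 and C8-C2 each drop to a single bond, while C7-C4 and C6-C8 each rise to a double bond. The varied group stands on C8. This atom is bonded directly to C2, one end of the new bond, and takes no new bond of its own. In the propanoyl member the atom attached to C8 is a carbonyl carbon that carries an ethyl chain; in the hydroxymethyl member it is a methylene carbon that carries a hydroxyl group. Each product is a six-membered carbon ring with two conjugated double bonds, and the group is its single substituent.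

A gap is called only where it is larger than 1.0 kcal/mol; no structure is optimised anew in the solvent model: the geometries are the gas-phase ones; the zero of both barriers is the reactant at its lowest located minimum; all barriers here are electronic energies from one level, B3LYP-D3(BJ)/def2-SVP. In the gas phase one finds a barrier of 22.3 kcal/mol for the propanoyl member and of 26.0 kcal/mol for the hydroxymethyl member, a gap of 3.7 kcal/mol with the propanoyl member as the lower. In a conductor-like polarizable continuum model of toluene the calculation gives 22.1 kcal/mol for the propanoyl member and 25.9 kcal/mol for the hydroxymethyl member; between the two lies a gap of 3.8 kcal/mol, the propanoyl member being the lower. The barriers move by -0.2 kcal/mol for the propanoyl member and by -0.1 kcal/mol for the hydroxymethyl member between the gas phase and the conductor-like model of toluene; the gap, the hydroxymethyl member's barrier less the propanoyl member's, goes from +3.7 kcal/mol to +3.8 kcal/mol: a move of 0.1 kcal/mol. Among 108 counted pairs that 88 reactions of the class form, the same change of medium moves a barrier by 0.1 kcal/mol in the median and a pair's gap by 0.1 kcal/mol, sizes without sign; eight of ten gaps move by 0.3 kcal/mol or less; counted over the 74 pairs whose gap is called in the gas phase: the same order in the conductor-like model of toluene in 70, the other order in none, too close to call in 4; this pair is among those counted. If a further pair of this class is in question, the estimate of the gap in the conductor-like model of toluene is the gap in the gas phase, to within 0.3 kcal/mol in eight cases of ten; against a gap's 0.1 kcal/mol, a barrier's own median move is 0.1 kcal/mol: no more; these numbers leave aside how near the continuum model comes to the truth. With 0.1 kcal/mol, the move of this pair's gap lies within the 0.3 kcal/mol that eight of ten keep; the propanoyl member has the lower barrier in the gas phase and in the conductor-like model of toluene alike: the order holds.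

How often such an estimate holds was counted on some computed cases of the class; for further cases it may hold less often.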